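The forecaster reasoned that the two ends of the three-nitrogen chain would not behave alike.

The reaction as drawn is `C/[N:6]=[N+:9](\C)[N-:8]C(=O)C(F)(F)F.CS[C:5]#[CH:1]>>CS[C:5]1=[CH:1][N:8](C(=O)C(F)(F)F)[N:9](C)[N:6]1C`.

As drawn, from left to right, this step is a 1,3-dipolar cycloaddition of an azimine to an alkyne.

Partner A is `C/[N:6]=[N+:9](\C)[N-:8]C(=O)C(F)(F)F`, which bears N6, N8 and N9, and partner B is `[CH:1]#[C:5]SC`, which bears C1 and C5.

What can be read off the drawing? N6 carries a methyl group and is joined to N9 by a double bond. N9 stands in the middle, with a methyl group of its own and the formal positive charge. N8 carries the formal negative charge and the trifluoroacetyl group. In partner B the methylthio group stands on C5, and C1 is the terminal carbon with its hydrogen. Two bonds form, N6-C5 and N8-C1, and a ring of five atoms closes. The methyl-bearing end of the chain goes to the sulfur-bearing carbon, and the acylated end goes to the terminal carbon. N6-N9 drops to a single bond, and C5 and C1 stay joined by a double bond in the product.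

What would somebody with only these structures make of the transition state? The forecaster reasoned that the acyl group would pull density from N8 and leave N6 the more nucleophilic end. It judged that the sulfur would push density toward C1 and leave C5 the more electrophilic alkyne carbon. The forecaster concluded that this polarity match would set the balance between the two new bonds. From that match one would expect N6-C5 to run ahead, with a clearly shorter distance than N8-C1.

The forecaster argued that the alkyne carbons would need only to begin bending, so the transition state should sit early. Both forming bonds should still be long there, compared with finished single bonds.

On the barrier the forecaster saw two opposing influences. It thought that a reactive dipole and the push-pull match should lower the cost. It reasoned that the blunting acyl group and the otherwise unactivated alkyne should raise it again.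

Now the calculation, and first its path. The path runs in one stage. The calculation locates a saddle point with a single imaginary frequency of 390i cm-1.

How long are the two forming bonds there? The optimised structure has N6-C5 measuring 2.18 Å at the transition state.

The forecast of 2.05 Å for N6-C5 is 0.13 Å shorter than the calculated value and counts as a hit.

The partner bond in the ring comes out with N8-C1 measuring 2.10 Å.

The forecast of 2.35 Å for N8-C1 is 0.25 Å longer than the calculated value.

N6-C5 at the transition state, 2.18 Å, is longer than N8-C1, 2.10 Å. The forecast that N6-C5 would be clearly the shorter of the two does not hold. The finished ring has N6-C5 measuring 1.41 Å at the product end of the path and N8-C1 measuring 1.42 Å. In the imaginary mode, N6-C5 makes up 52% of the stretching of the two forming bonds in the imaginary mode, and N8-C1 makes up 48% of the stretching of the two forming bonds in the imaginary mode.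

How far have the bonds come in electronic terms? As the measure for this question, by bond order is meant the Wiberg bond order in the IAO basis, by charge the IAO charge, at B3LYP-D3(BJ)/def2-SVP. The saddle point carries a bond order of 0.33 for N6-C5 at the transition state and a bond order of 0.34 for N8-C1. N6-C5 has covered 30% of the way to its product bond order, and N8-C1 has covered 33% of the way to its product bond order. The two forming bonds have made 32% of their change in bond order on average.

The blind forecast that the transition state would be early holds: the transition state is early. N8-C1 and N6-C5 are about equally far along at the transition state.

What of the bonds that were there from the start? The same structure has a bond order of 1.33 for N6-N9 at the transition state, a bond order of 2.41 for C5-C1 and a bond order of 1.22 for N9-N8.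

Which way does charge pass between the two molecules? Partner A has the HOMO of partner A at -7.0 eV at B3LYP-D3(BJ)/def2-SVP and the LUMO of partner A at -2.3 eV at B3LYP-D3(BJ)/def2-SVP. Partner B has the HOMO of partner B at -6.2 eV at B3LYP-D3(BJ)/def2-SVP and the LUMO of partner B at -0.1 eV at B3LYP-D3(BJ)/def2-SVP. The gap from the HOMO of partner A to the LUMO of partner B at B3LYP-D3(BJ)/def2-SVP, 6.9 eV, is larger than the gap from the HOMO of partner B to the LUMO of partner A at B3LYP-D3(BJ)/def2-SVP, 3.9 eV. At the saddle point, partner B has given up 0.04 e of charge at the transition state, and partner A has taken up 0.04 e of charge at the transition state.

The last question concerns energy, and it has several parts. What follows is electronic energy at ωB97M-V/def2-TZVP on geometries from B3LYP-D3(BJ)/def2-SVP in the gas phase wherever nothing else is named, with each barrier counted from the separated molecules.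

What does the whole step come to? Across it stands a reaction energy of -61.3 kcal/mol in electronic energy between the separate, relaxed molecules of the two sides at ωB97M-V/def2-TZVP//B3LYP-D3(BJ)/def2-SVP in the gas phase.

What does it cost to bring the two molecules into their saddle-point shapes? The electronic distortion energy of partner A at B3LYP-D3(BJ)/def2-SVP in the gas phase, 12.6 kcal/mol, and that of partner B, 12.4 kcal/mol, are about the same. Set against that stands an electronic interaction energy of -18.8 kcal/mol between the two distorted partners at the transition state at B3LYP-D3(BJ)/def2-SVP in the gas phase. The 12.6 kcal/mol of electronic energy to distort partner A, the 12.4 kcal/mol of electronic energy to distort partner B and the electronic interaction energy of -18.8 kcal/mol between them add up to the barrier of 6.2 kcal/mol in electronic energy above the separated molecules at B3LYP-D3(BJ)/def2-SVP in the gas phase.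

How high is the barrier that the forecast spoke of? The calculation arrives at a 13.4 kcal/mol barrier in electronic energy above the separated molecules at ωB97M-V/def2-TZVP//B3LYP-D3(BJ)/def2-SVP in the gas phase.

The blind forecast of 17.0 kcal/mol for the barrier in electronic energy above the separated molecules at ωB97M-V/def2-TZVP//B3LYP-D3(BJ)/def2-SVP in the gas phase lies 3.6 kcal/mol over the calculated value.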